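`COC(=O)[C:4]1=[C:10](c2ccccc2F)[N:1](C)[C:7](=[O:2])[C:8]1=[O:5]>>COC(=O)[C:4](/[C:10](c1ccccc1F)=[N:1]/C)=[C:8]=[O:5].[C-:7]#[O+:2]`

`CC[C:10]1=[C:4](C(=O)OC)[C:8](=[O:5])[C:7](=[O:2])[N:1]1C>>CC/[C:10]([C:4](C(=O)OC)=[C:8]=[O:5])=[N:1]\C.[C-:7]#[O+:2]`

Each of the two reactions drawn here, read from left to right, is a loss of carbon monoxide from a pyrrole-2,3-dione to an imidoylketene.

Same in both reactions: the ring skeleton and every bond that changes in it. Each reactant is a five-membered ring of one nitrogen and four carbons. Going round by label: N1 carries a methyl group and is bonded to C7 and C10; C7 is a carbonyl carbon with O2; C8, next door, is another carbonyl carbon with O5; C4 carries the methyl ester; C4 and C10 share the ring's double bond. Two bonds break, N1-C7 and C7-C8, and no new bond forms between atoms that were apart. C7 leaves the ring with O2 as carbon monoxide. The rest is an open chain. C4-C10 drops to a single bond, N1-C10 rises to a double bond, C8-C4 rises to a double bond, and C7-O2 in the carbon monoxide rises to a triple bond. C8 keeps O5, which gives a ketene unit on C4, and N1 is now an imine nitrogen that still has its methyl group. The ester on C4 is drawn alike on both sides.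

The one change is the group on C10: a 2-fluorophenyl ring in the 2-fluorophenyl member, an ethyl group in the ethyl member. C10 is an atom with two bonds of changing order, and it is the direct neighbour of N1, which loses C7. The group stays on C10 in the product. Each reaction ends in an imidoylketene plus carbon monoxide.

All barriers here come from one level, B3LYP-D3(BJ)/def2-SVP, in the gas phase; the zero of both barriers is the reactant at its lowest located minimum; no lower barrier is named where the two lie within 1.0 kcal/mol; one set of geometries, from B3LYP-D3(BJ)/def2-SVP, serves both kinds of energy, and the harmonic frequencies come from there too; 298.15 K and 1 atm, ideal gas, are the conditions of the free energies.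

In electronic energy the calculation gives 45.4 kcal/mol for the 2-fluorophenyl member and 48.4 kcal/mol for the ethyl member: the 2-fluorophenyl member has the lower barrier, by 3.0 kcal/mol.

In free energy, the 2-fluorophenyl member has a barrier of 41.1 kcal/mol and the ethyl member one of 43.7 kcal/mol; between the two lies a gap of 2.6 kcal/mol, the 2-fluorophenyl member being the lower.

From electronic energy to free energy the 2-fluorophenyl member's barrier moves by -4.3 kcal/mol and the ethyl member's by -4.7 kcal/mol; taken as the ethyl member's barrier less the 2-fluorophenyl member's, the gap is +3.0 kcal/mol in electronic energy and +2.6 kcal/mol in free energy, a move of 0.4 kcal/mol.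

Across 218 counted pairs of 155 reactions in this class, barriers move by 4.6 kcal/mol in the median, gaps by 0.3 kcal/mol, each taken without its sign; in eight of ten pairs the gap moves by 0.7 kcal/mol at most; 152 of the pairs have a gap that is called in electronic energy: in free energy the order is kept in 146 of these, turned round in none and too close to call in 6; this pair is one of those counted.

Where a further pair of the class comes in, the gap in electronic energy stands for the gap in free energy, give or take 0.7 kcal/mol in eight cases of ten; a barrier by itself moves by 4.6 kcal/mol in the median, at least twice as far as a gap (0.3 kcal/mol); these numbers are on the change of the kind of energy alone, not on how true the harmonic treatment is.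

For this pair the gap's move is 0.4 kcal/mol: within the 0.7 kcal/mol that covers eight cases of ten; and the order stands: the lower barrier is the 2-fluorophenyl member's in electronic energy and in free energy.

How often such an estimate holds was counted on some computed cases of the class; for further cases it may hold less often.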